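`C[C@H:8]([O:7][CH:6]=[CH2:9])[C:1]#[C:5]CC#N`

Start with what you can read off the drawing. C8 carries a methyl group and a hydrogen, and it sits between O7 of a vinyl ether and the alkyne carbon C1. O7 links C8 to C6, and C6 is double-bonded to the methylene end C9. On the other end of the triple bond, C5 carries a cyanomethyl group. Here is the step as drawn: `C[C@H:8]([O:7][CH:6]=[CH2:9])[C:1]#[C:5]CC#N>>C[CH:8]=[C:1]=[C:5](CC#N)[CH2:9][CH:6]=[O:7]`. C9-C5 forms and O7-C8 breaks, and the reacting atoms form a ring of six atoms at the transition state. Read the right-hand side and you also see that C6-O7 rises to a double bond, C8-C1 rises to a double bond, C1-C5 drops from a triple to a double bond, and C9-C6 drops to a single bond.

The step drawn here, read from left to right, is a propargyl Claisen-type [3,3]-sigmatropic rearrangement to an allene. In the computed transition state, the group on the carbon losing its bond to oxygen is pseudo-equatorial: seen along the breaking bond, it lies farther than that carbon's hydrogen from the carbon beyond the oxygen; the pseudo-axial arrangement was not computed, so this barrier is that of the pseudo-equatorial arrangement alone and is not shown to be the reaction's lowest.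

Before any number, what should you expect from these structures? The forecaster pictured the electrons moving around that loop in a single pericyclic event and expected a path with a single stage. It reasoned that the methyl group on C8 would support partial positive character at that carbon. It expected O7-C8 to give way before C9-C5 was well formed, with the transition state roughly midway. The forecaster judged the alkyne a less willing acceptor than an alkene would be, and it expected that to keep the barrier up.

Now walk along the path with me. Energies are given in electronic energy at B3LYP-D3(BJ)/def2-SVP in the gas phase, unless something else is named, and a barrier is counted from the minimum at the reactant end of the path. By bond order is meant the Wiberg bond order in the IAO basis.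

Where does the transition state lie? The transition state comes at 39% of the stretch of the path in which the bonds change. Take C9-C5 and O7-C8 there: at 39% of the stretch of the path in which the bonds change the electronic energy at B3LYP-D3(BJ)/def2-SVP in the gas phase is 24.1 kcal/mol above the minimum at the reactant end of the path, with C9-C5 at 2.19 Å (bond order 0.33), O7-C8 at 1.77 Å (0.53). Turning to the position of this saddle point, the blind forecast that the transition state would be central does not hold: the two forming and breaking bonds have made 38% of their change in bond order at the transition state, on average: by that measure (under 40% early, over 60% late) it is early; where it lies on the way, in per cent of the stretch, is another measure.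

How high is it? The climb to the transition state comes out as a barrier of 29.0 kcal/mol in electronic energy above the minimum at the reactant end of the path at ωB97M-V/def2-TZVP//B3LYP-D3(BJ)/def2-SVP in the gas phase. Beside it stands a barrier of 24.1 kcal/mol in electronic energy above the minimum at the reactant end of the path at B3LYP-D3(BJ)/def2-SVP in the gas phase. The blind forecast of 30.0 kcal/mol for the barrier in electronic energy above the minimum at the reactant end of the path at B3LYP-D3(BJ)/def2-SVP in the gas phase came out 5.9 kcal/mol too high.

Do the two bonds change together or one after the other? The blind forecast that O7-C8 would change before C9-C5 along the path has the numbers leaning its way: they put O7-C8 ahead at the transition state, though not by enough on every measure for a firm call.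

And how many stages does the path have? The forecast that the path would run in one stage holds: the path has a single stage.

Keep your eye on C9-C5 and O7-C8 as the path goes on: at 97% of the stretch of the path in which the bonds change the electronic energy at B3LYP-D3(BJ)/def2-SVP in the gas phase is 8.2 kcal/mol below the minimum at the reactant end of the path, with C9-C5 at 1.56 Å (bond order 0.93), O7-C8 at 2.34 Å (0.04). At 97% of that stretch the path is not yet at its end: the energy there lies 15.5 kcal/mol above the minimum at the product end of the path. The step has a -23.7 kcal/mol reaction energy in electronic energy between the minima at the two ends of the path at B3LYP-D3(BJ)/def2-SVP in the gas phase.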